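`CO[C:6]1=[C:4](F)[CH2:3][C:8](=O)[O:2][CH2:5]1>>CO[C:6]([C:4](F)=[CH2:3])=[CH2:5].O=[C:8]=[O:2]`

`CO[C:6]1=[C:4](O[Si](C)(C)C)[CH2:3][C:8](=O)[O:2][CH2:5]1>>CO[C:6]([C:4](O[Si](C)(C)C)=[CH2:3])=[CH2:5].O=[C:8]=[O:2]`

Taken from left to right as drawn, the one reaction is a retro-hetero-Diels-Alder loss of carbon dioxide from a 3,6-dihydro-2-pyranone to a diene and so is the other.

One group separates the two structures: the fluoro member carries a fluorine atom on C4, and the trimethylsiloxy member carries a trimethylsiloxy group there, bonded through its oxygen. On the left of each arrow stands one molecule, a six-membered ring with one oxygen in the ring. That oxygen is O2, and C8 next to it carries the carbonyl oxygen. On the right of each arrow stand two molecules, an open-chain diene and carbon dioxide.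

The bond changes are the same for both members. C3-C8 breaks and C5-O2 breaks, so the ring is gone, and C8, O2 and the carbonyl oxygen make up the carbon dioxide. There, O2-C8 rises to a double bond. In the diene, C3-C4 rises to a double bond and C6-C5 rises to a double bond, which makes C3 and C5 the two methylene ends, while C4-C6 drops to a single bond.

On the left, the changed group sits on C4, an atom of the ring double bond and the neighbour of C3. On the right, it sits on the same C4, now an inner carbon of the diene, at the C3-C4 double bond.

Structures are not part of the comparison: reactants and products are those optimised at B3LYP-D3(BJ)/def2-SVP for both levels; a difference of 1.0 kcal/mol or less is too close to call; above that, the lower reaction energy is the more negative or less positive one; both reaction energies are defined alike: the difference between the separate, relaxed molecules of the two sides, with the left-hand side subtracted; what is compared throughout is the electronic reaction energy in the gas phase.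

The fluoro member's reaction energy at B3LYP-D3(BJ)/def2-SVP amounts to -4.1 kcal/mol, the trimethylsiloxy member's to -2.1 kcal/mol, so that the fluoro member lies 2.0 kcal/mol lower.

At ωB97M-V/def2-TZVP, -5.3 kcal/mol is computed as the reaction energy of the fluoro member, -3.7 kcal/mol as that of the trimethylsiloxy member; the difference comes to 1.6 kcal/mol, and the lower value belongs to the fluoro member.

The difference, the trimethylsiloxy member's reaction energy less the fluoro member's, is what a formal exchange would cost or give: the trimethylsiloxy member's reaction forwards together with the fluoro member's backwards.

As the level changes, the fluoro member's reaction energy shifts by -1.2 kcal/mol, the trimethylsiloxy member's by -1.6 kcal/mol; the difference reads +2.0 kcal/mol at B3LYP-D3(BJ)/def2-SVP and +1.6 kcal/mol at ωB97M-V/def2-TZVP and so changes by 0.4 kcal/mol.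

Within the class (387 counted pairs from 306 reactions), a reaction energy shifts by 1.3 kcal/mol in the median, a difference by 0.4 kcal/mol (sizes only); eight in ten differences change by 1.2 kcal/mol at most; of 285 pairs with a lower member at B3LYP-D3(BJ)/def2-SVP, that member is still the lower at ωB97M-V/def2-TZVP in 254, the other one in none, and the call is too close in 31; this pair was itself counted.

Given a further pair from this class, the difference at ωB97M-V/def2-TZVP can be put equal to the one at B3LYP-D3(BJ)/def2-SVP, a rule that is off by 1.2 kcal/mol or less eight times out of ten; the ranking is kept in 254 of 285 ranked pairs; the 0.4 kcal/mol of a difference compares with 1.3 kcal/mol for a reaction energy on its own: at least double; the accuracy of either level is not what these counts test.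

Held against that rule, this pair's difference changes by 0.4 kcal/mol, within the rule's 1.2 kcal/mol; the ranking is the same both times: the fluoro member lies lower at B3LYP-D3(BJ)/def2-SVP and at ωB97M-V/def2-TZVP.

How often such an estimate holds was counted on some computed cases of the class; for further cases it may hold less often.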